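Which carbon of the alkyne `FC[C:1]#[CH:5]` ends up bonded to the phenyl-bearing carbon of the ylide `C/[N+:7]([CH2-:6])=[CH:3]/c1ccccc1`?

For anyone planning a ring synthesis, that question fixes where the fluoromethyl group lands in the product, so I start with the atoms. The ylide has two carbon ends, both joined to N7: C3 carries the phenyl group and one hydrogen, C6 is a methylene end, and N7 also carries a methyl group. The alkyne has two carbon ends as well: C1 carries the fluoromethyl group and C5 carries a hydrogen. Each carbon of the ylide can pair with either carbon of the alkyne, and the pairing has to be crossed: when C3 takes one alkyne carbon, C6 takes the other. That leaves two paths.

The path named substituted carbon at substituted carbon is `C/[N+:7]([CH2-:6])=[CH:3]/c1ccccc1.FC[C:1]#[CH:5]>>C[N:7]1[CH2:6][CH:5]=[C:1](CF)[C@@H:3]1c1ccccc1`: C3-C1 and C6-C5 form, and the product is `CN1CC=C(CF)[C@@H]1c1ccccc1`, with the fluoromethyl group on the ring carbon next to the phenyl-bearing one. The path named substituted carbon at unsubstituted carbon is `C/[N+:7]([CH2-:6])=[CH:3]/c1ccccc1.FC[C:1]#[CH:5]>>C[N:7]1[CH2:6][C:1](CF)=[CH:5][C@@H:3]1c1ccccc1`: C3-C5 and C6-C1 form, and the product is `C[N:7]1[CH2:6][C:1](CF)=[CH:5][C@@H:3]1c1ccccc1`, with the fluoromethyl group on the ring carbon next to C6. Both products are rings of five atoms, four carbons and N7, with a double bond between C1 and C5. In each case two bonds form, the drawn triple bond C1-C5 becomes a double bond, and C3-N7 drops to a single bond.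

What I want to know next is plain. How far has each new bond come at the transition state of each path? Is the pair of new bonds balanced on one path and uneven on the other? And what barrier does each path show?

The bond orders are of Wiberg's kind, in the IAO basis, at B3LYP-D3(BJ)/def2-SVP.

Take the substituted carbon at substituted carbon path. The two forming bonds stand at 2.65 Å for C3-C1 and 2.34 Å for C6-C5 at the transition state of the substituted carbon at substituted carbon path. C3-C1 has covered 14% of the way to its product bond order, and C6-C5 has covered 23% of the way to its product bond order.

The other path has its own pair. Here the forming bonds stand at 2.45 Å for C3-C5 and 2.48 Å for C6-C1 at the transition state of the substituted carbon at unsubstituted carbon path. C3-C5 has covered 19% of the way to its product bond order, and C6-C1 has covered 19% of the way to its product bond order.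

Those are geometries, and the next question is the energy. Energies are given in electronic energy at ωB97M-V/def2-TZVP//B3LYP-D3(BJ)/def2-SVP in the gas phase and a barrier is counted from the separated molecules, unless something else is named. For the two paths, the barrier in electronic energy above the separated molecules at ωB97M-V/def2-TZVP//B3LYP-D3(BJ)/def2-SVP in the gas phase on the substituted carbon at substituted carbon path, -1.1 kcal/mol, and that on the substituted carbon at unsubstituted carbon path, -1.1 kcal/mol, are about the same. Put as a single gap, the barrier in electronic energy above the separated molecules at ωB97M-V/def2-TZVP//B3LYP-D3(BJ)/def2-SVP in the gas phase of the substituted carbon at unsubstituted carbon path and that of the substituted carbon at substituted carbon path lie 0.0 kcal/mol apart, which counts as about the same. The substituted carbon at substituted carbon path and the substituted carbon at unsubstituted carbon path lie too close to name a winner.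

Now the transition states themselves, one question at a time. How even are the two forming bonds on the substituted carbon at substituted carbon path? In length, C3-C1 at the transition state of the substituted carbon at substituted carbon path, 2.65 Å, is longer than C6-C5, 2.34 Å. And on the other path? C3-C5 at the transition state of the substituted carbon at unsubstituted carbon path, 2.45 Å, and C6-C1, 2.48 Å, are about the same, and at the transition state of the substituted carbon at unsubstituted carbon path, C3-C5 and C6-C1 are about equally far along.

Where on the way from reactants to products do the two saddle points sit? The transition state is early in both paths.

What do the two rings show as reaction energies? The reaction energy in electronic energy between the separate, relaxed molecules of the two sides at ωB97M-V/def2-TZVP//B3LYP-D3(BJ)/def2-SVP in the gas phase on the substituted carbon at substituted carbon path, -89.3 kcal/mol, is lower than that on the substituted carbon at unsubstituted carbon path, -88.1 kcal/mol.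

And how far do the two barriers hang on the method? The barrier in electronic energy above the separated molecules at B3LYP-D3(BJ)/def2-SVP in the gas phase on the substituted carbon at substituted carbon path, -3.5 kcal/mol, and that on the substituted carbon at unsubstituted carbon path, -2.7 kcal/mol, are about the same.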